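Student: Which bonds does this step make and break, and how high is its barrier?

Tutor: Bonds first: the ones to be made and broken stand in `CC(C)[C:6](=O)[NH:3][CH3:1]>>[NH:3]=[CH2:1].CC(C)[CH:6]=O`, where C6-H1 forms while C1-H1 and N3-C6 break. The steps of one class all share one pattern of changing bonds between the same elements; in this step a carbon-hydrogen bond forms, a carbon-hydrogen bond breaks, a carbon-nitrogen bond breaks and a carbon-nitrogen single bond becomes a double bond; the members are steps that start from one molecule, taken from two public data sets and computed anew. The class takes in which changing bonds share an atom and leaves out all else in a structure; in size the members go up to 10 non-hydrogen atoms.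

The reactant is an amide: an isobutyryl group on the nitrogen of methylamine. Its carbonyl carbon C6 bears a double bond to oxygen, the central carbon of an isopropyl group, and N3. The nitrogen N3 carries one hydrogen and links C6 to C1. C1 is a methyl carbon: beside N3 it bears three hydrogens, and H1 is one of these. In the drawn reactant, H1 and C6 stand apart, with C1 and N3 between them along the chain. At the saddle point the reacting atoms C1, N3, C6 and H1 form a ring of four atoms.

Breaking N3-C6 gives two molecules. One is methanimine, in which C1-N3 rises to a double bond, C1 bears two hydrogens and N3 bears one. The other is isobutyraldehyde, in which the new C6-H1 bond gives the carbonyl carbon C6 a hydrogen where the amide had its nitrogen.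

One level throughout, B3LYP-D3(BJ)/def2-SVP, geometries and harmonic frequencies included; 298.15 K, an ideal gas at 1 atm; in this class one molecule passes through the saddle point; each barrier is taken from the minimum at the reactant end of the path. From electronic to Gibbs free energy a barrier adds three changes: zero-point energy, thermal enthalpy, and entropy times minus the temperature. A correction of -2.8 kcal/mol leads from this step's barrier of 93.1 kcal/mol in electronic energy to 90.3 kcal/mol in free energy. Counted over 83 of the class's steps, the correction has a median of -3.5 kcal/mol; the middle four fifths reach from -5.1 kcal/mol to -2.4 kcal/mol; the step told here lies inside that range. The rule to carry over: electronic barrier less 3.5 kcal/mol gives the barrier in free energy, within 1.6 kcal/mol for at least four in five counted steps. 93.1 kcal/mol less 3.5 kcal/mol leaves 89.6 kcal/mol; computed: 90.3 kcal/mol; the gap, 0.7 kcal/mol, lies inside the margin.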